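Let us put both reactants on the board and read what is drawn. The methyl member is `CO[C:3](=[O:2])[CH2:7][NH:8]C`, the hydrogen member is `CO[C:3](=[O:2])[CH2:7][NH2:8]`. In each, the ester carbon C3 carries the carbonyl oxygen O2 and a methoxy group, and it is bonded to the methylene carbon C7, which is bonded to the amine nitrogen N8, which bears H8. The whole step for the methyl member reads `CO[C:3](=[O:2])[CH2:7][NH:8]C>>C[O+]=[C-:3][OH:2].C[N:8]=[CH2:7]`. Between reactant and product O2-H8 forms, while the carbon-carbon bond from C3 to C7 and N8-H8 break. The reacting atoms O2, C3, C7, N8 and H8 make a ring of five atoms at the transition state. The one thing we change is the second group on N8, methyl or hydrogen. It sits directly on an atom that gives up a bond to hydrogen and that becomes the imine nitrogen of the product.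

What would one say from the structures alone? The forecaster reasoned that the lone pair of the nitrogen would be committed to the new carbon-nitrogen double bond, so that the nitrogen should carry positive character at the transition state. It reasoned that a methyl group on that nitrogen would act as a donor and should stabilise this. The forecaster thought the methyl group would also weaken the bond from nitrogen to hydrogen. It expected the methyl-substituted imine to be the more stabilised product, and it expected this to carry over into the barrier. The forecaster expected the methyl member to have the lower barrier, by a gap that would be small.

Before any energy goes on the board, our conventions: the level is ωB97X-D3/def2-TZVP in the gas phase and the energies are given in electronic energy, unless something else is named; a barrier is counted from the reactant as the data set optimised it. The energies at ωB97X-D3/def2-TZVP are those of the data set of Grambow, Pattanaik and Green; the set checked for each saddle point that the motion of the imaginary mode fits the bonds that change and reports no path followed down from any of them; bond orders, charges and any energy named at B3LYP-D3(BJ)/def2-SVP are ours, on the data set's geometries. On which member comes out where: the blind forecast that the methyl member would have the lower barrier holds: the barrier in electronic energy at ωB97X-D3/def2-TZVP in the gas phase (above the reactant as the data set optimised it) for the methyl member, 71.1 kcal/mol, is lower than that for the hydrogen member, 72.6 kcal/mol. The barrier in electronic energy at ωB97X-D3/def2-TZVP in the gas phase (above the reactant as the data set optimised it) of the methyl member lies 1.5 kcal/mol below that of the hydrogen member. As for the size of the difference, the blind forecast of 2.0 kcal/mol for the gap by which the methyl member would lie below the other, both barriers taken in electronic energy at ωB97X-D3/def2-TZVP in the gas phase (above the reactant as the data set optimised it), came out 0.5 kcal/mol too large, which counts as a hit.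

Now we look at each saddle point, with one more convention: charges are IAO charges and bond orders are Wiberg bond orders in the IAO basis, at B3LYP-D3(BJ)/def2-SVP on the data set's geometries. The changed group stands on N8. The bond to ask about next is N8-H8, and here the share of its change in bond order that N8-H8 has made at the transition state of the hydrogen member, 82%, is larger than that at the transition state of the methyl member, 75%. Its counterpart is the bond that receives the hydrogen: the share of its change in bond order that O2-H8 has made at the transition state of the hydrogen member, 81%, is larger than that at the transition state of the methyl member, 74%. Within each member we find that at the transition state of the methyl member, N8-H8 and O2-H8 are about equally far along, and N8-H8 and O2-H8 are about equally far along at the transition state of the hydrogen member. For the carbon-carbon bond, the share of its change in bond order that C3-C7 has made at the transition state of the hydrogen member, 65%, and the share of its change in bond order that C7-C3 has made at the transition state of the methyl member, 66%, are about the same. In the hydrogen member, at the transition state of the hydrogen member, N8-H8 is further along than C3-C7. Overall, the transition state is late in both members.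

Then the charges around the ring. At the substituted atom, the charge on N8 at the transition state of the hydrogen member, -0.52 e, is more negative than that at the transition state of the methyl member, -0.34 e. For the hydrogen in transfer, the charge on H8 at the transition state of the hydrogen member, 0.33 e, and that at the transition state of the methyl member, 0.32 e, are about the same, and for the oxygen, the charge on O2 at the transition state of the hydrogen member, -0.41 e, and that at the transition state of the methyl member, -0.42 e, are about the same. For the two carbons, the charge on C3 at the transition state of the hydrogen member, 0.20 e, and that at the transition state of the methyl member, 0.19 e, are about the same, and the charge on C7 at the transition state of the hydrogen member, -0.07 e, and that at the transition state of the methyl member, -0.08 e, are about the same.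

What remains is the product side, where the reaction energy in electronic energy at ωB97X-D3/def2-TZVP in the gas phase (between the two sides as the data set optimised them) for the methyl member, 58.4 kcal/mol, is lower than that for the hydrogen member, 62.3 kcal/mol.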